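Let us take this case the way a forecaster had to take it. What could the forecaster see? Only the drawn structures, the list of bonds that change, and the question asked. What could it not see? Any number from the calculation.

Here are the structures. One reactant is `C[CH2:7][CH:8]=O`, an aldehyde in which the methylene carbon C7 is bonded to the formyl carbon C8. The other reactant is `[H]/N=[CH:9]\[NH:6]O`, in which the nitrogen N6 bears a hydroxyl group and is bonded to C9, the carbon of the imine group. The products are `[H]/N=[CH:9]/[CH2:7]C` and `O=[CH:8][NH:6]O`. Set the two sides next to each other and you can read off the changes. C7-C8 breaks and N6-C9 breaks. C7-C9 forms and C8-N6 forms. The ethyl group and the hydroxyamino group have swapped their carbon partners. How many atoms take part? Four, and at the transition state C7, C8, N6 and C9 form a ring of four atoms.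

Now the forecast. The forecaster reasoned that a swap of two single bonds within a four-membered ring should be costly in itself. It thought that the carbon-carbon bond to be broken would be strong and unactivated, and that the ethyl group would be a poor migrating group. In the forecaster's view the bond between N6 and C9 should be strengthened by delocalisation over the imine nitrogen, and the hydroxyl group should draw density away from N6. The forecaster argued that the carbonyl group could offer an acceptor orbital at C8, and that C9 could take up the ethyl fragment. From all this it expected a barrier beyond what heat could supply.

And the place of the transition state? The forecaster judged that the bonds made and broken should be alike in kind and strength, so that the exchange should be close to thermoneutral. It therefore expected a central transition state. For the lengths it expected N6-C9 to be stretched beyond its length in the reactant, and it expected C8-N6 to be still long.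

Now you may look at the saddle point itself. The calculation gives lengths of 2.06 Å for C7-C9 and 1.53 Å for C8-N6 and 2.31 Å for C7-C8 and 1.55 Å for N6-C9 at the transition state. How far has each bond changed there? A word on definitions comes first: the charges are IAO charges and the bond orders are of Wiberg's kind, in the IAO basis, at B3LYP-D3(BJ)/def2-SVP on the data set's geometries. On the two breaking bonds: C7-C8 has made 75% of its change in bond order at the transition state, and N6-C9 has made 34% of its change in bond order. On the two forming bonds: C7-C9 has made 44% of its change in bond order, and C8-N6 has made 65% of its change in bond order. Over the whole ring, on average the four forming and breaking bonds stand at 55% of their change in bond order. Where does the charge sit? The calculation gives a charge of -0.39 e on C7 and a charge of 0.27 e on C8.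

Next come the energies, and you need the convention for them: barriers are counted from the separate reactants, each as the data set optimised it on its own; unless something else is named they are given in electronic energy, in the gas phase, at B3LYP-D3/TZVP. The energies are the RGD1 data set's own, at B3LYP-D3/TZVP; the set assigned the saddle point to this reaction with a trained classifier and reports no path followed from it at a DFT level; bond orders and charges are ours, at B3LYP-D3(BJ)/def2-SVP on the data set's geometries. How high is the barrier? The calculation gives a barrier of 75.8 kcal/mol in electronic energy at B3LYP-D3/TZVP in the gas phase (above the separate reactants, each as the data set optimised it on its own). For the balance of the two sides it gives a reaction energy of -4.3 kcal/mol in electronic energy at B3LYP-D3/TZVP in the gas phase (between the molecules of the two sides, each as the data set optimised it on its own). At this level the calculation puts the exchange on the downhill side of the forecaster's guess of close to thermoneutral. For the way back it gives an 80.1 kcal/mol reverse barrier in electronic energy at B3LYP-D3/TZVP in the gas phase (above the separate products, each as the data set optimised it on its own).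

Now go through the verdicts one at a time. On the barrier: the blind forecast of 72.0 kcal/mol for the barrier in electronic energy at B3LYP-D3/TZVP in the gas phase (above the separate reactants, each as the data set optimised it on its own) lies 3.8 kcal/mol under the calculated value. On the place of the transition state: the blind forecast that the transition state would be central holds: this is a central transition state. On the forming bond to nitrogen: the blind forecast of 1.95 Å for C8-N6 at the transition state is 0.42 Å longer than the calculated value. On the breaking bond to nitrogen: the forecast of 1.80 Å for N6-C9 is 0.25 Å longer than the calculated value.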